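Seeing `N1C(c2cc(Br)c(n2[C@H](C[C@@](OCC(F)(F)F)([NH+:2]2CCCC2)[O-:7])C1)Br)=O.c1[nH:9][c:4](ccc1)=[O:1]>>c1(Br)cc2C(=O)NC[C@H](n2c1Br)C[C@@]([OH:7])(OCC(F)(F)F)[N:2]1CCCC1.c1c[c:4]([n:9]cc1)[OH:1]` on the board, the forecaster thought first of the charges in the substrate. In the gas phase that charge-separated substrate should be very unstable compared with its neutral form, because nothing would stabilise the alkoxide or the ammonium centre.

Let us take the drawing slowly. In the substrate N2 carries H2 and a formal positive charge, and O7 carries a formal negative charge. In the pyridone H9 is bonded to N9, and O1 is double-bonded to C4. The drawing shows a proton relay by way of 2-pyridone that turns a zwitterionic tetrahedral adduct into the neutral form. We count two bonds that form, O7-H9 and H2-O1, and two that break, N2-H2 and N9-H9, and O1-C4 becomes single.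

The forecaster reasoned that the charges would be annihilated, so the step should run strongly downhill. The forecaster judged that the pyridone would pay only a modest tautomerisation cost. From that it expected a low barrier for the relay. On the bonds, the forecaster reasoned that O7 would be the most basic site and would pull H9 off N9 first. As the pyridone took on anionic character, O1 should grow more basic and should draw H2 off N2. The forecaster therefore expected N9-H9 to be stretched beyond a normal length at the saddle point. It also expected H2-O1 to stay longer than a formed hydroxyl bond, because the ammonium proton should come second but should be well engaged.

Now we turn to the calculation. Behind energies and structures stands a neural network potential named OrbMol v2. For what comes next, gas-phase electronic energy is meant, counted from the path's first minimum; in that minimum the molecules lie together as a single complex.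

How high is the climb? We write down a barrier of 5.7 kcal/mol. The blind guess of 2.5 kcal/mol for the barrier lies 3.2 kcal/mol under the calculated value. One arrangement and conformer of the partners was followed, and a lower one may exist.

Next we go through the changing bonds one by one. GFN2-xTB provided the Wiberg bond orders. For O7-H9 we have O7-H9 at 1.15 Å at the transition state, with an O7-H9 bond order of 0.51. The N2-H2 bond goes on the board with an N2-H2 length of 1.05 Å at the start of the path, and beside it an N2-H2 distance of 1.16 Å at the transition state. The same picture carries an N2-H2 bond order of 0.58.

Over at O1 we read an H2-O1 distance of 1.34 Å in the transition state. The forecast of 1.40 Å for H2-O1 is 0.06 Å longer than the calculated value. The bonds at this oxygen show an H2-O1 bond order of 0.31 and an O1-C4 bond order of 1.33.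

The remaining bond is N9-H9. We record an N9-H9 bond order of 0.36. We write an N9-H9 distance of 1.05 Å in the path's first minimum beside N9-H9 at 1.35 Å at the transition state. The forecast of 1.22 Å for N9-H9 is 0.13 Å shorter than the calculated value. The potential imitates ωB97M-V/def2-TZVPD. One shift fitted to DFT on similar steps lowered the energy of the saddle point by three tenths of a kcal/mol. Electronic energies include no zero-point energy, and a hydrogen moves in this step.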